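`C[C:3]#[N+:7][C-:2](c1ccccc1Cl)[CH:1]=[CH2:4]`

Start with what you can read off the drawing: C3 carries a methyl group, while C2 carries an ortho-chlorophenyl group and a vinyl group, which is made up of C1 and its methylene end, C4. The reaction as drawn runs `C[C:3]#[N+:7][C-:2](c1ccccc1Cl)[CH:1]=[CH2:4]>>C[C:3]1=[N:7][C:2](c2ccccc2Cl)=[CH:1][CH2:4]1`. The step drawn here, read from left to right, is a 1,5-electrocyclisation of a C-vinyl nitrile ylide. What is the reactant? It is an open chain in which a triple bond joins C3 to N7 and a single bond joins N7 to C2, with a positive formal charge on N7 and a negative formal charge on C2. Which bond is new? C3-C4 forms and closes a five-membered ring of C3, N7, C2, C1 and C4. What becomes of the bonds around it? C3-N7 drops to a double bond, C1-C4 drops to a single bond and C2-C1 rises to a double bond. And the product? It carries no formal charges, and C4 is now a ring methylene flanked by C1 and C3. The two barriers are taken from the reactant at its lowest located minimum; one level serves throughout, B3LYP-D3(BJ)/def2-SVP in the gas phase, for geometries and harmonic frequencies too; in this class one molecule passes through the saddle point. At absolute zero the vibrations still hold energy, the zero-point energy; its change up to the saddle point corrects the electronic barrier. A correction of -0.5 kcal/mol leads from this step's barrier of 12.9 kcal/mol in electronic energy to 12.4 kcal/mol with zero-point energy. -0.5 kcal/mol is the median correction over 73 of the class's steps, and -0.6 kcal/mol to -0.3 kcal/mol holds four in five of them; the step told here lies inside that range. With only the electronic barrier of a further step in hand: take off 0.5 kcal/mol, keep 0.2 kcal/mol as margin; at least four of five counted steps lay inside. Here: 12.4 kcal/mol with the median correction, 12.4 kcal/mol by the calculation: 0.0 kcal/mol apart, inside the margin.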